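`CN1[CH2:7][CH:2]=[C:9](Br)[CH2:1]1`

Notes for later, structures to start with. The two reacting carbons, C7 and C1, are the two methylene carbons of the ring, and both are bonded to the ring nitrogen, which bears a methyl group. The other ring neighbour of C7 is C2, a vinylic carbon with one hydrogen. The other ring neighbour of C1 is C9, the vinylic carbon that bears the bromine. The two reacting carbons therefore differ as drawn: C1 is bonded directly to the bromine-bearing carbon, and C7 is separated from it by C2. The step as drawn: `CN1[CH2:7][CH:2]=[C:9](Br)[CH2:1]1>>Cn1[cH:7][cH:2][c:9](Br)[cH:1]1.[H][H]`. The step drawn here, read from left to right, is a loss of dihydrogen from a five-membered ring (a 1,4-elimination across the ring).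

The reactant is a five-membered ring made of one nitrogen and four carbons, with its one carbon-carbon double bond between C2 and C9. Each methylene carbon carries two hydrogens, and one from each is involved: H7 on C7 and H1 on C1. Two bonds break, H7-C7 and C1-H1, and one bond forms, H7-H1, which is the whole of the second product, dihydrogen. The other hydrogen on C7 and the other hydrogen on C1 stay where they are. The methyl group, the carbon-bromine bond and the two ring bonds to nitrogen are untouched as drawn. In the alternating drawing of the new ring, C7-C2 rises to a double bond, C9-C1 rises to a double bond, and C2-C9 drops to a single bond. That ring is a pyrrole, in which C7, C2 and C1 each bear one hydrogen and C9 bears the bromine.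

On geometries from B3LYP-D3(BJ)/def2-SVP throughout: electronic energies in the gas phase, with barriers from the reactant at its lowest located minimum. At B3LYP-D3(BJ)/def2-SVP this step's barrier is 46.7 kcal/mol, at ωB97M-V/def2-TZVP 49.0 kcal/mol: a move by +2.3 kcal/mol. Over 149 steps of the class, computed alike, that change has a median of +2.8 kcal/mol; its middle eight tenths run from +2.2 kcal/mol to +3.6 kcal/mol: this step lies inside that span. A next step of this class computed alike: its barrier at B3LYP-D3(BJ)/def2-SVP plus the class's median, give or take 0.8 kcal/mol, is what to expect at ωB97M-V/def2-TZVP: it held in eight of ten or more of these steps. On this step itself 46.7 kcal/mol with the median added gives 49.5 kcal/mol, 0.5 kcal/mol from the 49.0 kcal/mol at ωB97M-V/def2-TZVP: within that allowance.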